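Start from the drawing and take nothing beyond it: `C/[N:7]=[N+:1](\C)[N-:4]c1ccc(F)cc1.FC(F)(F)[C:5]#[CH:8]>>C[N:7]1[N:1](C)[N:4](c2ccc(F)cc2)[C:5](C(F)(F)F)=[CH:8]1`. N7 carries a methyl group and is drawn with a double bond to N1. N1 carries the second methyl group and the formal positive charge. N4, the other neighbour of N1, carries the formal negative charge and a fluorophenyl ring, with the fluorine para to N4. In the other reactant, C5 bears the trifluoromethyl group, C8 bears a hydrogen atom, and a triple bond joins the two carbons.

The step drawn here, read from left to right, is a 1,3-dipolar cycloaddition of an azimine to an alkyne.

The drawn product holds a five-membered ring and shows no formal charges. Every atom of the two reactants stands in it. Two bonds form, N7-C8 and N4-C5. The pairing is fixed by the labels: the methyl-bearing N7 meets the hydrogen-bearing C8, and the aryl-bearing N4 meets C5, which holds the trifluoromethyl group. N7-N1 drops to a single bond, and C8-C5 drops to a double bond.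

What the drawing leaves open is a list of questions. How high is the barrier? Where on the path does the transition state lie? Do N7-C8 and N4-C5 change together or one after the other? And how much energy remains to be accounted for beyond the last point inspected?

A careful reader asks for the terms of any number ahead of the number itself. For the energies, barriers are counted from the complex of the two partners; unless something else is named they are given in electronic energy, in the gas phase, at B3LYP-D3(BJ)/def2-SVP. For the bonds, charges are IAO charges and bond orders are Wiberg bond orders in the IAO basis.

The atoms to watch on the climb are the two pairs that must become bonded, N7 with C8 and N4 with C5. 26% into the stretch of the path in which the bonds change, the electronic energy at B3LYP-D3(BJ)/def2-SVP in the gas phase stands at 12.1 kcal/mol above the complex of the two partners; N7-C8 is 2.24 Å long (bond order 0.19), N4-C5 is 2.50 Å long (0.12).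

That point is one place on the path and gives no top. How high is the top, then, and what does a second level give for it? The calculation finds a barrier of 13.9 kcal/mol in electronic energy above the complex of the two partners at B3LYP-D3(BJ)/def2-SVP in the gas phase. Beside it stands a barrier of 15.8 kcal/mol in electronic energy above the complex of the two partners at ωB97M-V/def2-TZVP//B3LYP-D3(BJ)/def2-SVP in the gas phase.

A height alone leaves the position of the saddle point open, and the position has to be asked for separately. The transition state lies at 43% of the stretch of the path in which the bonds change, and judged by how far the bond changes have come, the transition state is early.

Next comes the question of sequence. How many stages does the path have? Along the path the bonds change in one stage. A count of stages still leaves each new bond to be examined on its own, with one measure applied to both. Where does each reach the middle of its change? N7-C8 reaches half of its change at 52% of the stretch of the path in which the bonds change, and N4-C5 reaches half of its change at 68% of that stretch.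

One check remains. The same two distances are worth reading once more, close to the limit of the stretch, and it has to be asked whether the path has anywhere left to go from there. 99% into the stretch of the path in which the bonds change, the electronic energy at B3LYP-D3(BJ)/def2-SVP in the gas phase stands at 24.2 kcal/mol below the complex of the two partners; N7-C8 is 1.41 Å long (bond order 1.13), N4-C5 is 1.67 Å long (0.89). At 99% of that stretch the path is not yet at its end: the energy there lies 36.1 kcal/mol above the minimum at the product end of the path. The step as a whole comes to a reaction energy of -60.3 kcal/mol in electronic energy between the minima at the two ends of the path at B3LYP-D3(BJ)/def2-SVP in the gas phase.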